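What sits on the reacting atoms? Start with the azine, `Clc1ccccc1-[c:7]1[n:11][n:3][cH:2][n:4][n:5]1`. You can count six ring atoms in it: four nitrogens and two carbons, C7 and C2. Each path between those two carbons runs through two nitrogens, N11 and N3 on one side, N5 and N4 on the other. C7 bears a chlorophenyl group, whose chlorine stands on the ring carbon next to the one bonded to C7. C2 bears a hydrogen. Now the alkyne, `CO[C:9]#[CH:6]`. Its C9 bears a methoxy group, attached through oxygen, and its C6 bears a hydrogen. The reaction as drawn is `Clc1ccccc1-[c:7]1[n:11][n:3][cH:2][n:4][n:5]1.CO[C:9]#[CH:6]>>CO[C:9]1=[CH:6][C@H:2]2[N:3]=[N:11][C@:7]1(c1ccccc1Cl)[N:5]=[N:4]2`.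

As drawn, from left to right, this step is a Diels-Alder reaction of an azine with an alkyne.

Which bonds must change? Two bonds form. C7-C9 joins the azine carbon bearing the chlorophenyl group to the alkyne carbon bearing the methoxy group, and C2-C6 joins the two carbons that each bear a hydrogen. What becomes of the triple bond? C9-C6 drops to a double bond. And inside the azine? C7-N5, C7-N11, N4-C2 and N3-C2 each drop to a single bond, and N5-N4 and N11-N3 each rise to a double bond. What is new in the product, `CO[C:9]1=[CH:6][C@H:2]2[N:3]=[N:11][C@:7]1(c1ccccc1Cl)[N:5]=[N:4]2`? You now have a bicyclic skeleton with C7 and C2 as its bridgeheads, linked by three bridges of two atoms each. C7 now bears C9, N5 and N11 along with its chlorophenyl group, and C2 bears C6, N3 and N4 along with its hydrogen.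

Both barriers count from the separated molecules, at B3LYP-D3(BJ)/def2-SVP, with geometries and harmonic frequencies of that level, as ideal gases at 298.15 K and 1 atm each; in this class two molecules meet at the saddle point. To the electronic barrier are added the changes in zero-point energy and thermal enthalpy and the entropy term, which is minus the temperature times the change in entropy. This step has an electronic barrier of 7.5 kcal/mol; in free energy it stands at 22.2 kcal/mol: a correction of +14.7 kcal/mol. At the saddle point the two partners travel and tumble as one body; the free motion that is lost shows in the entropy term, +14.3 kcal/mol by itself. Among 182 steps of this class the correction runs from +12.5 kcal/mol to +16.4 kcal/mol in four cases of five, with +14.5 kcal/mol as its median; the step told here lies inside that range. A margin of 2.0 kcal/mol around the electronic barrier plus 14.5 kcal/mol took in at least four in five of these steps: keep it for a further step. This step's own sum, 22.0 kcal/mol, misses the computed 22.2 kcal/mol by 0.2 kcal/mol: inside the margin.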